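`CC[C@:8]1(c2ccc(Br)cc2)[CH2:6][C:9](=O)[O:1]1`

The bonds at stake are C6-C8, O1-C9, C6-C9 and C8-O1, in the reaction `CC[C@:8]1(c2ccc(Br)cc2)[CH2:6][C:9](=O)[O:1]1>>CC[C:8](c1ccc(Br)cc1)=[O:1].O=[C:9]=[CH2:6]`.

The step drawn here, read from left to right, is a [2+2] cycloreversion of a beta-lactone to a ketene and a carbonyl compound.

What is the reactant? It is `CC[C@:8]1(c2ccc(Br)cc2)[CH2:6][C:9](=O)[O:1]1`, a ring of four atoms: the ring oxygen O1, the carbonyl carbon C9, the methylene carbon C6 and the quaternary carbon C8. O1 is bonded to C8 and to C9, and C6 is bonded to C8 and to C9. C9 also carries a doubly bonded oxygen outside the ring, and that oxygen has no label.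

What sits at the reacting atoms? C8 carries an ethyl group and a para-bromophenyl group besides O1 and C6, and it is a stereocentre as drawn. C6 carries two hydrogens beside its two ring neighbours. C9 bears no hydrogen. The bromine stands on the phenyl ring, opposite the carbon bonded to C8.

Which bonds are lost? C6-C8 breaks, and O1-C9 breaks. These two are opposite sides of the ring, and they share no atom. With both gone, the ring is open and the four atoms are divided between two molecules. The bonds to the ethyl and para-bromophenyl groups are the same on both sides of the arrow.

What is new in the products? C8-O1 rises to a double bond in `CC[C:8](c1ccc(Br)cc1)=[O:1]`, a ketone in which C8 bears O1, the ethyl group and the para-bromophenyl group and is no stereocentre any more. C6-C9 rises to a double bond in `O=[C:9]=[CH2:6]`, the ketene, in which C9 bears two double bonds and C6 is a methylene end.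

Barriers from the reactant at its lowest located minimum, in electronic energy, in the gas phase, on geometries optimised at B3LYP-D3(BJ)/def2-SVP.

The barrier of this step: 53.4 kcal/mol at M06-2X/def2-TZVP; 54.9 kcal/mol at ωB97M-V/def2-TZVP; the move, +1.5 kcal/mol.

For that change the class's median is +0.7 kcal/mol over 161 steps computed alike; eight of ten lie between +0.1 kcal/mol and +1.6 kcal/mol; this step lies inside that span.

The barrier at M06-2X/def2-TZVP with the class's median added came within 0.9 kcal/mol of the barrier at ωB97M-V/def2-TZVP in eight of ten or more of these steps: allow for as much on a next step of the class.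

This step's own sum, 54.1 kcal/mol, misses its barrier at ωB97M-V/def2-TZVP by 0.8 kcal/mol: within the allowance.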